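Here is what stands on the board today: `CC[C:4]#[N+:1][CH2-:9].C/[CH:5]=[CH:8]\OC(F)(F)F>>CC[C:4]1=[N:1][CH2:9][C@H:8](OC(F)(F)F)[C@@H:5]1C`. Before anything else, read the groups off it. On the left, C4 carries an ethyl group, C9 is a bare methylene end, and N1 stands between them. The second molecule has a double bond between C5 and C8, with a methyl group on C5 and a trifluoromethoxy group on C8. And on the right? C4, N1, C9, C8 and C5 make up a five-membered ring, and the ethyl, methyl and trifluoromethoxy groups are still on their old carbons.

As drawn, from left to right, this step is a 1,3-dipolar cycloaddition of a nitrile ylide to an alkene.

Which bonds change? Two bonds form, C4-C5 and C9-C8, while N1-C4 drops from a triple to a double bond and C5-C8 drops to a single bond. The saddle point and the minima on both sides were optimised at B3LYP-D3(BJ)/def2-SVP, and every other level you meet today is a single point on those geometries. So what is still open? How high is the barrier at each level? How far apart do the levels put it? And what about the reaction energy?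

One convention before any number: unless something else is named, an energy here is an electronic energy at B3LYP-D3(BJ)/def2-SVP in the gas phase and a barrier is counted from the separated molecules.

You take the shifts first, each counted from the geometry's own level. Here is the first single point: in electronic energy in the gas phase, the change from B3LYP-D3(BJ)/def2-SVP to M06-2X/6-31G(d)//B3LYP-D3(BJ)/def2-SVP moves the barrier, counted from the separated molecules, by 0.2 kcal/mol: the two values count as about the same. Next comes a second functional with a basis set of its own: in electronic energy in the gas phase, the change from B3LYP-D3(BJ)/def2-SVP to ωB97M-V/def2-TZVP//B3LYP-D3(BJ)/def2-SVP raises the barrier, counted from the separated molecules, by 2.8 kcal/mol.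

Now you meet three levels that share one functional and differ in basis set. Here is the first of them: in electronic energy in the gas phase, the change from B3LYP-D3(BJ)/def2-SVP to ωB97X-D/def2-SVP//B3LYP-D3(BJ)/def2-SVP raises the barrier, counted from the separated molecules, by 2.1 kcal/mol. What about the second of the three? There, in electronic energy in the gas phase, the change from B3LYP-D3(BJ)/def2-SVP to ωB97X-D/6-311+G(d,p)//B3LYP-D3(BJ)/def2-SVP raises the barrier, counted from the separated molecules, by 2.6 kcal/mol. And the third? Here, in electronic energy in the gas phase, the change from B3LYP-D3(BJ)/def2-SVP to ωB97X-D/def2-TZVP//B3LYP-D3(BJ)/def2-SVP raises the barrier, counted from the separated molecules, by 4.4 kcal/mol.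

Now for the barriers themselves, in the same order. You start from the geometry's own level, which has a 4.6 kcal/mol barrier at B3LYP-D3(BJ)/def2-SVP in the gas phase, in electronic energy, above the separated molecules. The first single point comes out with a 4.8 kcal/mol barrier at M06-2X/6-31G(d)//B3LYP-D3(BJ)/def2-SVP in the gas phase, in electronic energy, above the separated molecules. The second functional gives you a 7.4 kcal/mol barrier at ωB97M-V/def2-TZVP//B3LYP-D3(BJ)/def2-SVP in the gas phase, in electronic energy, above the separated molecules. Among the three levels with a shared functional, the first has a 6.7 kcal/mol barrier at ωB97X-D/def2-SVP//B3LYP-D3(BJ)/def2-SVP in the gas phase, in electronic energy, above the separated molecules. Its neighbour has a 7.2 kcal/mol barrier at ωB97X-D/6-311+G(d,p)//B3LYP-D3(BJ)/def2-SVP in the gas phase, in electronic energy, above the separated molecules. The third of them has a 9.0 kcal/mol barrier at ωB97X-D/def2-TZVP//B3LYP-D3(BJ)/def2-SVP in the gas phase, in electronic energy, above the separated molecules.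

What about the far end of the path, the ring itself? Keep the same order of levels. The geometry's own level has a -72.1 kcal/mol reaction energy at B3LYP-D3(BJ)/def2-SVP in the gas phase, in electronic energy, between the separate, relaxed molecules of the two sides. The first single point comes out with a -82.1 kcal/mol reaction energy at M06-2X/6-31G(d)//B3LYP-D3(BJ)/def2-SVP in the gas phase, in electronic energy, between the separate, relaxed molecules of the two sides. The second functional gives you a -78.9 kcal/mol reaction energy at ωB97M-V/def2-TZVP//B3LYP-D3(BJ)/def2-SVP in the gas phase, in electronic energy, between the separate, relaxed molecules of the two sides. Among the three with a shared functional, the first has a -81.4 kcal/mol reaction energy at ωB97X-D/def2-SVP//B3LYP-D3(BJ)/def2-SVP in the gas phase, in electronic energy, between the separate, relaxed molecules of the two sides. Its neighbour has a -79.2 kcal/mol reaction energy at ωB97X-D/6-311+G(d,p)//B3LYP-D3(BJ)/def2-SVP in the gas phase, in electronic energy, between the separate, relaxed molecules of the two sides. The third of them has a -76.4 kcal/mol reaction energy at ωB97X-D/def2-TZVP//B3LYP-D3(BJ)/def2-SVP in the gas phase, in electronic energy, between the separate, relaxed molecules of the two sides.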